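`CC[N+:4](=[CH2:9])[O-:5].FC(F)[C:2]1=[CH:1]CCC1`

Ring of five reacting atoms at the saddle point, going round: C9, N4, O5, C2, C1, in this step: `CC[N+:4](=[CH2:9])[O-:5].FC(F)[C:2]1=[CH:1]CCC1>>CC[N:4]1[CH2:9][C@@H:1]2CCC[C@:2]2(C(F)F)[O:5]1`.

Reading the left side: C9 is a methylene end, double-bonded to N4. N4 also carries the ethyl group and the formal plus charge, and O5, bonded to N4, carries the formal minus charge. The other molecule is a five-membered carbon ring with the double bond C1-C2. C2 bears the difluoromethyl group, and C1 bears one hydrogen.

Two bonds form, C9-C1 and O5-C2. The methylene end joins the ring carbon with the hydrogen, and the oxygen joins the ring carbon with the difluoromethyl group. C9-N4 drops to a single bond, and so does C1-C2. The right side as drawn has no formal charges, and the old carbon ring shares C1 and C2 with the newly closed ring.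

As drawn, from left to right, this step is a 1,3-dipolar cycloaddition of a nitrone to an alkene. The ring that holds the reacting double bond sits under the dipole's middle atom, and the group on that ring's reacting carbon points away from that atom.

The saddle point and the minima on both sides were optimised at B3LYP-D3(BJ)/def2-SVP in gas phase. Each remaining level in these notes is a single point on those geometries. Open questions: how high is the barrier for this step, what is the reaction energy, and how far does each number differ from level to level?

What follows is electronic energy at B3LYP-D3(BJ)/def2-SVP in the gas phase, with each barrier counted from the separated molecules, wherever nothing else is named. Start with the optimising level itself, where the calculation puts the saddle point at a barrier of 4.9 kcal/mol in electronic energy above the separated molecules at B3LYP-D3(BJ)/def2-SVP in the gas phase. The two ends of the step are separated by a reaction energy of -36.0 kcal/mol in electronic energy between the separate, relaxed molecules of the two sides at B3LYP-D3(BJ)/def2-SVP in the gas phase.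

Now one functional after another, keeping the basis set of the optimisation. Swapping the functional, the step has a barrier of 7.3 kcal/mol in electronic energy above the separated molecules at ωB97X-D/def2-SVP//B3LYP-D3(BJ)/def2-SVP in the gas phase. Its two ends are separated by a reaction energy of -42.6 kcal/mol in electronic energy between the separate, relaxed molecules of the two sides at ωB97X-D/def2-SVP//B3LYP-D3(BJ)/def2-SVP in the gas phase. Write the shift down straight away: in electronic energy in the gas phase, the change from B3LYP-D3(BJ)/def2-SVP to ωB97X-D/def2-SVP//B3LYP-D3(BJ)/def2-SVP raises the barrier, counted from the separated molecules, by 2.4 kcal/mol.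

Next, keep that functional and swap the basis set. The saddle point now sits at a barrier of 11.7 kcal/mol in electronic energy above the separated molecules at ωB97X-D/6-311+G(d,p)//B3LYP-D3(BJ)/def2-SVP in the gas phase. For the whole step, the figure is a reaction energy of -36.5 kcal/mol in electronic energy between the separate, relaxed molecules of the two sides at ωB97X-D/6-311+G(d,p)//B3LYP-D3(BJ)/def2-SVP in the gas phase. Against the optimising level, in electronic energy in the gas phase, the change from B3LYP-D3(BJ)/def2-SVP to ωB97X-D/6-311+G(d,p)//B3LYP-D3(BJ)/def2-SVP raises the barrier, counted from the separated molecules, by 6.8 kcal/mol.

Then one further functional on that same basis set. Here the step has a barrier of 10.7 kcal/mol in electronic energy above the separated molecules at M06-2X/6-311+G(d,p)//B3LYP-D3(BJ)/def2-SVP in the gas phase. Between its two ends lies a reaction energy of -40.1 kcal/mol in electronic energy between the separate, relaxed molecules of the two sides at M06-2X/6-311+G(d,p)//B3LYP-D3(BJ)/def2-SVP in the gas phase. The shift to note for this one: in electronic energy in the gas phase, the change from B3LYP-D3(BJ)/def2-SVP to M06-2X/6-311+G(d,p)//B3LYP-D3(BJ)/def2-SVP raises the barrier, counted from the separated molecules, by 5.8 kcal/mol.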